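Which groups sit on the reacting atoms? The step is drawn as `CC[C:2](=O)[O:4]/[CH:6]=[N:9]/c1cccnc1>>CC[C:2](=O)[N:9](c1cccnc1)[CH:6]=[O:4]`. On the left, C2 carries an ethyl group and a carbonyl oxygen and is bound to O4. O4 is bound to C6, which bears one hydrogen and a double bond to N9, and N9 carries the pyridine ring. On the right, N9 holds three groups: the propanoyl group through C2, the pyridine ring, and C6, which now has a double bond to O4.

What changes? N9-C2 forms and O4-C2 breaks, while C6-O4 rises to a double bond and C6-N9 drops to a single bond.

As drawn, from left to right, this step is a Mumm rearrangement.

How high should such a shift be? The forecaster pictured N9 attacking C2 across the single carbon C6 in one concerted move. It thought the lone pair on N9 would be a weak nucleophile because the pyridine ring would draw on it. It also reasoned that the ring would help to carry the negative character developing on nitrogen. With no solvent or second molecule to assist, one would expect a single barrier with nothing to ease it.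

Which side should lie lower? The forecaster reasoned that the amide link of the product should outweigh the conjugation of the imidate. It expected the new carbon-oxygen double bond to be stronger than the old carbon-nitrogen double bond. It thought that two carbonyl groups and the ring would compete for one nitrogen lone pair and would trim the gain. The reaction should still run downhill.

How high is the climb in the calculation? Unless something else is named, barriers are counted from the reactant at its lowest located minimum and given in electronic energy, in the gas phase, at ωB97M-V/def2-TZVP//B3LYP-D3(BJ)/def2-SVP. The calculation finds a barrier of 24.5 kcal/mol at ωB97M-V/def2-TZVP//B3LYP-D3(BJ)/def2-SVP in the gas phase, in electronic energy, above the reactant at its lowest located minimum. The blind forecast of 31.0 kcal/mol for the barrier in electronic energy above the reactant at its lowest located minimum at ωB97M-V/def2-TZVP//B3LYP-D3(BJ)/def2-SVP in the gas phase was 6.5 kcal/mol too high.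

What does the kind of energy do to that figure? Zero-point energy is the vibrational energy that a molecule keeps even in the lowest level of each vibration. Including it brings a barrier of 23.8 kcal/mol at ωB97M-V/def2-TZVP//B3LYP-D3(BJ)/def2-SVP in the gas phase, in electronic energy with zero-point energy, above the reactant at its lowest located minimum. Enthalpy comes next, with a barrier of 23.5 kcal/mol at ωB97M-V/def2-TZVP//B3LYP-D3(BJ)/def2-SVP in the gas phase, in enthalpy, above the reactant at its lowest located minimum. Free energy stands at a barrier of 24.6 kcal/mol at ωB97M-V/def2-TZVP//B3LYP-D3(BJ)/def2-SVP in the gas phase, in free energy (harmonic, 1 atm), above the reactant at its lowest located minimum. The treatment of the low modes brings a barrier of 24.3 kcal/mol at ωB97M-V/def2-TZVP//B3LYP-D3(BJ)/def2-SVP in the gas phase, in free energy (low modes after Grimme, 1 atm), above the reactant at its lowest located minimum. The standard state comes last, with a barrier of 24.6 kcal/mol at ωB97M-V/def2-TZVP//B3LYP-D3(BJ)/def2-SVP in the gas phase, in free energy (harmonic, 1 M), above the reactant at its lowest located minimum and a barrier of 24.3 kcal/mol at ωB97M-V/def2-TZVP//B3LYP-D3(BJ)/def2-SVP in the gas phase, in free energy (low modes after Grimme, 1 M), above the reactant at its lowest located minimum.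

From where is the climb counted? Every barrier so far starts from the same zero. The minimum at the reactant end of the path is a second starting point, with a barrier of 20.2 kcal/mol at ωB97M-V/def2-TZVP//B3LYP-D3(BJ)/def2-SVP in the gas phase, in electronic energy, above the minimum at the reactant end of the path.

Where does the step lead? The step has a -11.3 kcal/mol reaction energy at ωB97M-V/def2-TZVP//B3LYP-D3(BJ)/def2-SVP in the gas phase, in electronic energy, between the reactant and the product, each at its lowest located minimum. The blind forecast of -15.0 kcal/mol for the reaction energy in electronic energy between the reactant and the product, each at its lowest located minimum at ωB97M-V/def2-TZVP//B3LYP-D3(BJ)/def2-SVP in the gas phase was 3.7 kcal/mol too low. The path has a -14.1 kcal/mol reaction energy at ωB97M-V/def2-TZVP//B3LYP-D3(BJ)/def2-SVP in the gas phase, in electronic energy, between the minima at the two ends of the path. It also has a -16.1 kcal/mol reaction energy at B3LYP-D3(BJ)/def2-SVP in the gas phase, in electronic energy, between the minima at the two ends of the path.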